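In `C/[N+:2]([CH2-:1])=[CH:5]/C#N.C/[CH:3]=[CH:8]/[N+](=O)[O-]>>C[N:2]1[CH2:1][C@H:8]([N+](=O)[O-])[C@@H:3](C)[C@H:5]1C#N`, two bonds have to be made, C5-C3 and C1-C8, and the alkene bond C3-C8 drops to a single bond. As drawn, from left to right, this step is a 1,3-dipolar cycloaddition of an azomethine ylide to an alkene. The ylide `[CH2-:1]/[N+:2](C)=[CH:5]\C#N` has its labelled atoms in a row: C1, N2 and C5. C1 is a methylene end with a formal negative charge. N2 bears a methyl group and a formal positive charge, and a double bond joins it to C5, which bears one hydrogen and the cyano group. The alkene `C/[CH:3]=[CH:8]/[N+](=O)[O-]` has two reacting carbons, C3 and C8, each with one hydrogen. C3 bears a methyl group and C8 bears the nitro group, and these two groups are drawn trans across the double bond. The new bonds join the two ends of the ylide to the two ends of the alkene: the methylene carbon C1 bonds to C8, the carbon with the nitro group, and C5, the carbon with the cyano group, bonds to C3, the carbon with the methyl group. The product `C[C@H:3]1[C@@H:5](C#N)[N:2](C)[CH2:1][C@@H:8]1[N+](=O)[O-]` holds a new five-membered ring of N2, C1, C8, C3 and C5, with single bonds all round it. Its ring nitrogen is neutral and keeps the methyl group, and the nitro group retains its own formal charges. C8, C3 and C5 are drawn as stereocentres with defined configuration. The transition state of this step has the endo shape. Barriers from the complex of the two partners, in electronic energy, in the gas phase, on geometries optimised at B3LYP-D3(BJ)/def2-SVP. At M06-2X/def2-TZVP the saddle point lies 4.8 kcal/mol below the separated molecules and above the complex to which they first bind, 11.3 kcal/mol below them: the barriers here count from that complex. From M06-2X/def2-TZVP to ωB97M-V/def2-TZVP this step's barrier goes from 6.5 kcal/mol to 6.1 kcal/mol: by -0.4 kcal/mol. That move has a median of -0.3 kcal/mol in its class (308 steps computed alike) and runs from -0.6 kcal/mol to +0.2 kcal/mol in eight of ten: this step lies inside that span. A small median move, -0.3 kcal/mol: what counts on a next step of this class computed alike is the allowance, 0.5 kcal/mol around the barrier at M06-2X/def2-TZVP with the median added: it held in eight of ten or more of these steps. This step's own sum, 6.2 kcal/mol, misses its barrier at ωB97M-V/def2-TZVP by 0.1 kcal/mol: within the allowance; without the median added the miss is 0.4 kcal/mol; this step is itself among the 308 steps counted.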